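The bonds to be made and broken are named by the atom labels of the reaction `CC[N+:6](=[CH2:3])[O-:8].C[C:4]([N+](=O)[O-])=[CH2:2]>>CC[N:6]1[CH2:3][CH2:2][C@@:4](C)([N+](=O)[O-])[O:8]1`. The step drawn here, read from left to right, is a 1,3-dipolar cycloaddition of a nitrone to an alkene. Two bonds form, C3-C2 and O8-C4, and no bond breaks outright. C3-N6 drops to a single bond, and C2-C4 drops to a single bond. N6-O8 is drawn as a single bond on both sides. The nitrone `CC[N+:6](=[CH2:3])[O-:8]` holds three of the reacting atoms in a row: C3 is a methylene end, double-bonded to N6, and O8 is the other end, attached to N6. N6 bears a formal positive charge and an ethyl group, and O8 bears a formal negative charge. The alkene `C[C:4]([N+](=O)[O-])=[CH2:2]` holds the other two reacting atoms in its double bond: C2 is a methylene end with two hydrogens, and C4 is the substituted end, bearing a methyl group and a nitro group. Each new bond joins an end of the three-atom row to an end of the double bond: methylene carbon C3 pairs with methylene carbon C2, and O8 pairs with the substituted carbon C4. The ethyl group on N6, the methyl group on C4 and the nitro group are drawn unchanged on both sides. The product `CC[N:6]1[CH2:3][CH2:2][C@@:4](C)([N+](=O)[O-])[O:8]1` contains a ring of five atoms that runs N6, C3, C2, C4, O8 and back to N6. N6 and O8 now bear no formal charge. C4 now bears O8, C2, the methyl group and the nitro group, and it is a stereocentre drawn with one configuration. In the calculation the transition state is exo, and at that saddle point the reacting atoms form a ring of five atoms. The geometries come from B3LYP-D3(BJ)/def2-SVP; the barriers, electronic energies in the gas phase, count from the complex of the two partners. The two molecules first bind to a complex that lies 7.8 kcal/mol below them at B3LYP-D3(BJ)/def2-SVP; from the separated molecules the saddle point stands at 1.9 kcal/mol: the barriers here count from the complex, where the climb starts. The depth of the complex is no sharp number here: in a double-zeta basis close partners borrow each other's basis functions, and that lowers both the complex and the transition state by a few kcal/mol against the separated molecules. The barrier of this step: 9.7 kcal/mol at B3LYP-D3(BJ)/def2-SVP; 13.8 kcal/mol at ωB97M-V/def2-TZVP; the move, +4.1 kcal/mol. Among the 386 steps of its class computed alike the median move is +2.8 kcal/mol; between +1.4 kcal/mol and +4.1 kcal/mol lie eight of ten: this step lies at the upper edge of that span. The barrier at B3LYP-D3(BJ)/def2-SVP with the class's median added came within 1.4 kcal/mol of the barrier at ωB97M-V/def2-TZVP in eight of ten or more of these steps: allow for as much on a next step of the class. On this step itself 9.7 kcal/mol with the median added gives 12.5 kcal/mol, 1.3 kcal/mol from the 13.8 kcal/mol at ωB97M-V/def2-TZVP: within that allowance; taken as it is, the barrier at B3LYP-D3(BJ)/def2-SVP misses that at ωB97M-V/def2-TZVP by 4.1 kcal/mol; this step is one of the 386 steps counted.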